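Question: for the addition of `C[C:1](C)=[N+:2]=[N-:5]` to `[CH2:8]=[C:7](C)SC`, how high is the barrier, how long are the two forming bonds at the saddle point, and where along the way does that saddle point lie?

The forecaster could see the drawn structures, the list of bonds that change, and the level and medium for which an answer was wanted. It could see no energy, no length and no bond order from the calculation. What the drawings show is quickly said. Partner A is `C[C:1](C)=[N+:2]=[N-:5]`, which bears C1, N2 and N5, and partner B is `[CH2:8]=[C:7](C)SC`, which bears C7 and C8. C1 carries two methyl groups and is joined to N2, and N2 is joined to the terminal N5. C7 carries a methyl group and a methylthio group, and C8 is a methylene end. C1-C8 forms and N5-C7 forms, so a five-membered ring with a nitrogen-nitrogen double bond closes: `CS[C@]1(C)CC(C)(C)N=N1`.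

From these structures the forecaster reasoned toward the barrier as follows. It thought that both molecules are electron-rich, the alkene through donation from a sulfur lone pair. The forecaster concluded that the orbital stabilisation at the saddle point should therefore be small, and that the barrier should lie on the upper side of what cycloadditions of this type show.

For the geometry, the forecaster expected the two new bonds to be unequal in length at the saddle point. It reasoned that the carbon-carbon contact should be the shorter one, because the methylene end is open and because carbon-carbon overlap was thought to be the stronger. The nitrogen-carbon contact was expected to be the longer one, because C7 carries two substituents and because sulfur donation should make C7 a poor acceptor for the terminal nitrogen. The forecaster judged that both contacts would still be clearly longer than bonds and that the pi systems would be only partly disrupted. It inferred from this that the transition state should be central.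

Now the calculation, beginning with the geometry. The path runs in one stage, and the saddle point has a single imaginary frequency of 447i cm-1. The reacting atoms form a ring of five atoms there. The optimised saddle point has C1-C8 measuring 2.22 Å at the transition state. For this carbon-carbon distance, the forecast of 2.25 Å for C1-C8 came out 0.03 Å too long, which counts as a hit. The other new contact is N5-C7 measuring 2.37 Å. The forecast of 2.50 Å for N5-C7 came out 0.13 Å too long, which counts as a hit. For scale, the closed ring shows C1-C8 measuring 1.54 Å at the product end of the path and N5-C7 measuring 1.50 Å.

How far have the bonds come at this point? A convention is needed here: by bond order is meant the Wiberg bond order in the IAO basis, by charge the IAO charge, at B3LYP-D3(BJ)/def2-SVP. On that measure C1-C8 has made 35% of its change in bond order at the transition state, and N5-C7 has made 26% of its change in bond order. Within the two pi systems the calculation finds C8-C7 with a bond order of 1.56 and C1-N2 with a bond order of 1.26. Over both new bonds, the two forming bonds have made 30% of their change in bond order on average. On the position of the saddle point along the path, the blind forecast that the transition state would be central does not hold: the transition state is early.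

What remains is the energy. The convention comes before any value: the level is ωB97M-V/def2-TZVP//B3LYP-D3(BJ)/def2-SVP in the gas phase and the energies are given in free energy (low modes after Grimme, 1 atm), unless something else is named; a barrier is counted from the complex of the two partners. What each molecule pays to reach its shape at the saddle point, and what the pair gets back, is part of the computed result: the 17.4 kcal/mol of electronic energy to distort partner A, the 7.0 kcal/mol of electronic energy to distort partner B and the electronic interaction energy of -16.5 kcal/mol between them add up to the barrier of 7.9 kcal/mol in electronic energy above the separated molecules at B3LYP-D3(BJ)/def2-SVP in the gas phase. The frontier orbitals were also evaluated, and the gap from the HOMO of partner B to the LUMO of partner A at B3LYP-D3(BJ)/def2-SVP, 4.8 eV, is smaller than the gap from the HOMO of partner A to the LUMO of partner B at B3LYP-D3(BJ)/def2-SVP, 5.5 eV. The ring closure itself comes with a reaction energy of -32.4 kcal/mol in free energy (low modes after Grimme, 1 atm) between the minima at the two ends of the path at ωB97M-V/def2-TZVP//B3LYP-D3(BJ)/def2-SVP in the gas phase. The climb to the saddle point is a barrier in free energy (low modes after Grimme, 1 atm) above the complex of the two partners at ωB97M-V/def2-TZVP//B3LYP-D3(BJ)/def2-SVP in the gas phase that comes to 19.2 kcal/mol. Against this value, the blind forecast of 22.0 kcal/mol for the barrier in free energy (low modes after Grimme, 1 atm) above the complex of the two partners at ωB97M-V/def2-TZVP//B3LYP-D3(BJ)/def2-SVP in the gas phase came out 2.8 kcal/mol too high.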